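The reactant side holds one molecule, a vinylketene: a ketene group on a carbon chain that carries a fully substituted alkene with three methyl groups. The whole step reads `C[C:4](C)=[C:6]([CH:5]=[C:8]=O)[CH3:7]>>C[C:4](C)([c:6]1[c:8](=O)[cH:5]1)[CH3:7]`. On the product side stands a three-membered ring bearing a carbonyl group and a tert-butyl group. Two bonds form, C4-C7 and C8-C6, and one bond breaks, C7-C6.

Atom by atom, the IAO charge, at B3LYP-D3(BJ)/def2-SVP, in e at the reactant end of the path, then at the transition state, then at the product end: C7 -0.39, -0.35, -0.38; C6 0.01, -0.05, 0.01; C8 0.42, 0.35, 0.36; C5 -0.35, -0.36, -0.18; C4 0.00, 0.16, 0.04. C4 is the alkene carbon that bears two methyl groups on the reactant side and becomes the central carbon of the tert-butyl group, and of the three places it is at the transition state that C4 is most positive: by 0.16 e against the reactant end of the path, by 0.12 e against the product end. Taken together, the labelled atoms bear more charge, whatever its sign, at the transition state than at either end of the path.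

The Wiberg bond orders (IAO basis, at B3LYP-D3(BJ)/def2-SVP) of the bonds that change, again at the reactant end of the path, the transition state and the product end: C4-C7 0.00, 0.36, 0.98; C8-C6 0.02, 0.73, 1.04; C7-C6 1.03, 0.60, 0.01; C6-C5 1.07, 1.13, 1.64; C4-C6 1.74, 1.20, 0.98; C8-C5 1.66, 1.39, 1.07. C8-C6 joins the ketene carbon to the alkene carbon next to the chain and closes the ring, while C4-C7 ties the migrating methyl group to its new neighbour; at the transition state C8-C6, which forms, has gone through 70% of its change in bond order, the most among the bonds that form or break, and C4-C7, which forms, through 36%, the least. The synchronicity at the transition state is 0.79: it is counted only over the bonds that form or break (C4-C7, C8-C6 and C7-C6), not over those that only change their order, and 1 would mean that all of them have gone through the same share of their change in bond order. Added up over the changing bonds that end at one atom, the Wiberg orders at the reactant end of the path, at the transition state and at the product end come to: C4 (C4-C7 and C4-C6): 1.74, 1.56, 1.96, lowest at the transition state. Of every 100 labelled carbon and hydrogen atoms, in the steps computed for this set as this one was, that have two or more changing bonds and are more positive at the transition state than at either end of the path, the sum of these bonds' orders is lowest at the transition state, by 0.10 or more against both ends, in 84, neither lowest nor highest by that much in 15, and highest in 1; C4 is one of the 84 with the lowest sum at the transition state. For the methyl migration and ring closure in the same step, the calculation finds a barrier of 85.5 kcal/mol in electronic energy above the minimum at the reactant end of the path at ωB97M-V/def2-TZVP//B3LYP-D3(BJ)/def2-SVP in the gas phase.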